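`CCC[CH:4]=[O+:7][BH3-:8]`

What barrier, what lengths for the two bonds to H8 and what kind of transition state belong to the step `CCC[CH:4]=[O+:7][BH3-:8]>>CCC[CH2:4][O:7][BH2:8]`?

The forecaster thought that the bond from O7 to B8 would leave C4 with a strong positive polarization. The step drawn here, read from left to right, is a hydride shift from boron to carbon in the Lewis adduct of a borane and a carbonyl compound. As drawn, C4 carries the propyl chain and a double bond to O7. O7 has a formal plus charge and a single bond to B8. B8 has a formal minus charge and three hydrogens, among them H8. H8-C4 forms and B8-H8 breaks, while C4-O7 drops to a single bond. In the product, B8 keeps two hydrogens and its bond to O7, and the formal charges are gone.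

The forecaster judged hydride delivery from the tetracoordinate boron to this activated carbon an easy process. It reasoned that the main cost would be the bending of the boron-oxygen-carbon angle needed to bring H8 over C4. The forecaster reasoned that the propyl chain would be a weak donor and would raise the barrier a little. The forecaster inferred its figure for the barrier from these considerations.

The forecaster reasoned that a weak boron-hydrogen bond and a carbon-oxygen pi bond would be traded for a strong carbon-hydrogen bond and a strong boron-oxygen sigma bond. It concluded that the step should be strongly exothermic. The forecaster argued that such a step should have an early transition state. It expected B8-H8 to be only moderately stretched and H8-C4 to be still long at that point, with H8 closer to B8 than to C4.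

The answer now goes through the calculation, bond by bond. Start with the bond that breaks. The optimised reactant shows a B8-H8 distance of 1.22 Å at the reactant end of the path, and the saddle point shows a B8-H8 distance of 1.25 Å at the transition state. The forecast of 1.32 Å for B8-H8 came out 0.07 Å too long, which counts as a hit.

Then comes the carbon end of the migrating hydrogen, where the same saddle point has an H8-C4 distance of 2.04 Å. The forecast of 1.50 Å for H8-C4 came out 0.54 Å too short. The finished bond in the optimised product has an H8-C4 distance of 1.11 Å at the product end of the path.

Lengths alone leave open how the bonding is shared out at the saddle point. The bond orders are of Wiberg's kind, in the IAO basis and the charges are IAO charges, at B3LYP-D3(BJ)/def2-SVP. Charges on the three atoms of the shift come next. For boron the reactant shows B8 with a charge of -0.25 e at the reactant end of the path, and the saddle point shows B8 with a charge of -0.20 e at the transition state. For the migrating hydrogen the reactant has H8 with a charge of -0.02 e at the reactant end of the path, and the saddle point has H8 with a charge of -0.02 e at the transition state. For the receiving carbon the reactant holds C4 with a charge of 0.28 e at the reactant end of the path, and the saddle point holds C4 with a charge of 0.32 e at the transition state.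

The bonds to H8 at the saddle point carry a bond order of 0.07 for H8-C4 and a bond order of 0.86 for B8-H8. The bonds at O7 carry a bond order of 1.49 for C4-O7 and a bond order of 0.56 for B8-O7. H8-C4 stands at 5% of its change in bond order, and B8-H8 stands at 11% of its change in bond order. On average the two forming and breaking bonds stand at 8% of their change in bond order. The blind forecast that the transition state would be early holds: the transition state is early.

The remaining question is the height of the step. Unless something else is named, an energy here is an electronic energy at ωB97M-V/def2-TZVP on geometries from B3LYP-D3(BJ)/def2-SVP in the gas phase, and a barrier is counted from the minimum at the reactant end of the path. For the whole step the calculation has a reaction energy in electronic energy between the minima at the two ends of the path at ωB97M-V/def2-TZVP//B3LYP-D3(BJ)/def2-SVP in the gas phase that comes to -35.2 kcal/mol. To get there the molecule has to pass a 14.1 kcal/mol barrier in electronic energy above the minimum at the reactant end of the path at ωB97M-V/def2-TZVP//B3LYP-D3(BJ)/def2-SVP in the gas phase. The blind forecast of 9.0 kcal/mol for the barrier in electronic energy above the minimum at the reactant end of the path at ωB97M-V/def2-TZVP//B3LYP-D3(BJ)/def2-SVP in the gas phase came out 5.1 kcal/mol too low.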